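`C[Si](C)(C)C[N+:8]([C-:5](C)[CH:1]=[CH2:6])=[CH2:7]`

Let us begin with what stays the same on our board. N8 bears a formal positive charge and a double bond to the methylene carbon C7. N8 is also bonded to C5, the negatively charged carbon, which carries a methyl group and the vinyl unit of C1 and C6. We draw the (trimethylsilyl)methyl member as `C[Si](C)(C)C[N+:8]([C-:5](C)[CH:1]=[CH2:6])=[CH2:7]>>C[Si](C)(C)C[N:8]1[C:5](C)=[CH:1][CH2:6][CH2:7]1` and the 2-furyl member as `C[C-:5]([CH:1]=[CH2:6])[N+:8](c1ccco1)=[CH2:7]>>C[C:5]1=[CH:1][CH2:6][CH2:7][N:8]1c1ccco1`. In each, C7-C6 forms. In the same step, C5-C1 rises to a double bond, while N8-C7 and C1-C6 each drop to a single bond. Both products hold a five-membered ring.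

The one thing we change is the group on N8. That group stands next to C7, one of the two carbons of the new bond, and N8 itself becomes a ring atom. What does this swap do to the barrier? In which direction does it act, and by how much? And how far has the new bond come at each saddle point?

We start with the energies. The setting, unless another is named: electronic energy, ωB97M-V/def2-TZVP//B3LYP-D3(BJ)/def2-SVP, the gas phase, with a barrier measured from the reactant at its lowest located minimum. In the calculation, going from the (trimethylsilyl)methyl member to the 2-furyl member lowers the barrier in electronic energy above the reactant at its lowest located minimum at ωB97M-V/def2-TZVP//B3LYP-D3(BJ)/def2-SVP in the gas phase by 3.8 kcal/mol, from 11.3 kcal/mol to 7.5 kcal/mol.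

Now we look at each saddle point in turn, and the bond to ask about is C7-C6, the new bond at the carbon bonded to N8. Bond orders are Wiberg bond orders in the IAO basis, at B3LYP-D3(BJ)/def2-SVP. For this bond, C7-C6 has covered 30% of the way to its product bond order at the transition state of the (trimethylsilyl)methyl member. Beside it we set the other member: C7-C6 has covered 25% of the way to its product bond order at the transition state of the 2-furyl member. Where do the two saddle points sit along their paths? The transition state is early in both members.

Where does each step end? The reaction energy in electronic energy between the reactant and the product, each at its lowest located minimum at ωB97M-V/def2-TZVP//B3LYP-D3(BJ)/def2-SVP in the gas phase for the 2-furyl member, -53.0 kcal/mol, is lower than that for the (trimethylsilyl)methyl member, -43.5 kcal/mol.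

What does the method of the geometries give for the two barriers? The barrier in electronic energy above the reactant at its lowest located minimum at B3LYP-D3(BJ)/def2-SVP in the gas phase for the 2-furyl member, 8.5 kcal/mol, is lower than that for the (trimethylsilyl)methyl member, 12.9 kcal/mol.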